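The forecaster could see the drawn structures and the bonds that change. It could see no number from the calculation: no energy, no length, no bond order. The step as drawn is `CCC(=O)c1cccc[c:8]1[O:5]/[C:2](C)=[N:7]/C>>CCC(=O)c1cccc[c:8]1[N:7](C)[C:2](C)=[O:5]`. As drawn, from left to right, this step is a Chapman rearrangement.

What does the drawing show? The reactant has a benzene ring in which C8 carries O5, and the ring carbon next to C8 carries a propanoyl group. O5 is joined to C2, C2 bears a methyl group and a double bond to N7, and N7 bears a methyl group of its own. In the product N7 is bonded to C8 and to C2 and keeps its methyl group, and C2 holds a double bond to O5. So the C8-N7 bond forms, the C8-O5 bond breaks, O5-C2 rises to a double bond, and C2-N7 drops to a single bond.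

How hard should the step be? The forecaster pictured C8 reaching N7 inside a tight cycle of O5, C2, N7 and C8. It reasoned that this arrangement would force a poor angle of attack at C8 and disturb the ring, and it judged the step demanding for that reason. The forecaster argued that negative charge would gather at C8 (a mistake, since such an attack puts the charge on the ring carbons ortho and para to C8) and that the propanoyl group beside it would stabilise that charge and lower the barrier. It expected the effects of the two methyl groups to roughly cancel. From these effects the forecaster inferred a figure for the barrier.

What should the saddle point look like? The forecaster expected the two partial bonds to be close in length, with the forming C8-N7 bond the longer of the two. It reasoned that bond-switching at a single carbon in a tight ring would keep them alike. It expected a central transition state on those grounds.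

Now the climb. Unless something else is named, an energy here is a free energy (low modes after Grimme, 1 atm) at ωB97M-V/def2-TZVP on geometries from B3LYP-D3(BJ)/def2-SVP in the gas phase, and a barrier is counted from the reactant at its lowest located minimum. The calculation gives a barrier in free energy (low modes after Grimme, 1 atm) above the reactant at its lowest located minimum at ωB97M-V/def2-TZVP//B3LYP-D3(BJ)/def2-SVP in the gas phase that comes to 34.1 kcal/mol. The blind forecast of 34.0 kcal/mol for the barrier in free energy (low modes after Grimme, 1 atm) above the reactant at its lowest located minimum at ωB97M-V/def2-TZVP//B3LYP-D3(BJ)/def2-SVP in the gas phase was 0.1 kcal/mol too low, which counts as a hit. For the step from end to end there stands a -17.9 kcal/mol reaction energy in free energy (low modes after Grimme, 1 atm) between the separate, relaxed molecules of the two sides at ωB97M-V/def2-TZVP//B3LYP-D3(BJ)/def2-SVP in the gas phase.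

Next, the bond to oxygen. The path opens with C8-O5 measuring 1.37 Å at the reactant end of the path, and next comes C8-O5 measuring 1.57 Å at the transition state. The forecast of 1.92 Å for C8-O5 was 0.35 Å too long.

The bond to nitrogen is the other partner. The optimised structures have C8-N7 measuring 1.43 Å at the product end of the path, and the saddle point has C8-N7 measuring 1.76 Å at the transition state. The forecast of 1.98 Å for C8-N7 was 0.22 Å too long.

What do the heteroatoms carry along the way? The measures need naming here: by bond order is meant the Wiberg bond order in the IAO basis, by charge the IAO charge, at B3LYP-D3(BJ)/def2-SVP. The calculation places a charge of -0.33 e on N7 at the reactant end of the path, and then a charge of -0.20 e on N7 at the transition state. Beside these stand a charge of -0.32 e on O5 at the reactant end of the path and a charge of -0.35 e on O5 at the transition state.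

How far has each bond come at the saddle point? The two bonds to the ring carbon show a C8-N7 bond order of 0.57 and a C8-O5 bond order of 0.71. The two bonds of the imidate unit show an O5-C2 bond order of 1.22 and a C2-N7 bond order of 1.55. C8-N7 stands at 56% of its change in bond order. C8-O5 stands at 29% of its change in bond order. C8-N7 is further along than C8-O5 at the transition state. The pair of bonds has a synchronicity of 0.68 at the transition state. The path has a single stage. On average the two forming and breaking bonds stand at 43% of their change in bond order at the transition state. The blind forecast that the transition state would be central holds: the transition state is central.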